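`CC(=O)/[CH:8]=[N+:6](/C)[O-:2].N#C[C:9](C#N)=[CH2:7]>>CC(=O)[C@H:8]1[N:6](C)[O:2][C:9](C#N)(C#N)[CH2:7]1`

`C/[CH:8]=[N+:6](/C)[O-:2].N#C[C:9](C#N)=[CH2:7]>>C[C@H:8]1[N:6](C)[O:2][C:9](C#N)(C#N)[CH2:7]1`

Taken from left to right as drawn, the one reaction is a 1,3-dipolar cycloaddition of a nitrone to an alkene and so is the other.

The single change between the two structures is the group on C8: an acetyl group in the acetyl member, a methyl group in the methyl member. The left-hand side of each reaction holds two separate molecules. One is the nitrone, in which C8 is double-bonded to N6, N6 carries a methyl group and a positive formal charge, and O2, bonded to N6, carries a negative formal charge. The other is the alkene, with a methylene end at C7 double-bonded to C9, and two cyano groups on C9. The right-hand side of each reaction holds one uncharged molecule, a ring of five atoms running O2, N6, C8, C7, C9 and back to O2. In both members, two bonds form, C8-C7 and O2-C9. C8-N6 drops to a single bond, C7-C9 drops to a single bond, and the formal charges on N6 and O2 are gone. The changed group stands directly on C8, an atom whose bonds change: on the left-hand side on a carbon of the C8-N6 double bond, on the right-hand side on the ring carbon that bears the new bond C8-C7. In the acetyl member its carbonyl carbon is next to C8, and its carbonyl oxygen lies one atom further off.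

The same structures, those optimised at B3LYP-D3(BJ)/def2-SVP, are used at both levels; what is compared throughout is the electronic reaction energy in the gas phase; right-hand side less left-hand side, taken between the separate, relaxed molecules of the two sides: that is either member's reaction energy; lower means more negative or less positive, and a lower member is named only where the two differ by more than 1.0 kcal/mol. The reaction energies at B3LYP-D3(BJ)/def2-SVP are -19.7 kcal/mol (the acetyl member) and -21.9 kcal/mol (the methyl member): the methyl member is lower in reaction energy by 2.2 kcal/mol. The acetyl member's reaction energy at ωB97M-V/def2-TZVP amounts to -27.0 kcal/mol, the methyl member's to -27.6 kcal/mol; the two differ by 0.6 kcal/mol: too close to call. The difference, the methyl member's reaction energy less the acetyl member's, is itself a reaction energy: that of a formal exchange, the methyl member's reaction run forwards and the acetyl member's run backwards. As the level changes, the acetyl member's reaction energy shifts by -7.3 kcal/mol, the methyl member's by -5.7 kcal/mol; the difference reads -2.2 kcal/mol at B3LYP-D3(BJ)/def2-SVP and -0.6 kcal/mol at ωB97M-V/def2-TZVP and so changes by 1.6 kcal/mol. From 342 reactions of this class 278 pairs were formed and counted: a pair's difference changes by a median of 0.8 kcal/mol, against 3.6 kcal/mol for a reaction energy alone, both as sizes; in eight pairs out of ten the change is 1.7 kcal/mol or less; for the 191 pairs that can be ranked at B3LYP-D3(BJ)/def2-SVP, the ranking at ωB97M-V/def2-TZVP is the same in 161, reversed in 1 and too close to call in 29; this pair is part of that count. If the pair is a new one of this class, take the difference at ωB97M-V/def2-TZVP to be its value at B3LYP-D3(BJ)/def2-SVP: within 1.7 kcal/mol of that value eight times out of ten; in 161 of the 191 ranked pairs the lower member stays the same; single reaction energies are shifted at least twice as much, 3.6 kcal/mol against 0.8 kcal/mol in the median; whether either level is right in itself, these counts do not say. For this pair the rule is off by 1.6 kcal/mol, a miss within the 1.7 kcal/mol that covers eight pairs in ten; the ranking that can be given at B3LYP-D3(BJ)/def2-SVP, with the methyl member lower, is too close to call at ωB97M-V/def2-TZVP.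

How often such an estimate holds was counted on some computed cases of the class; for further cases it may hold less often.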